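The ethyl member is drawn as `CC/[CH:4]=[N+:7](/C)[CH2-:5].CC(C)[C:6]#[CH:2]>>CC[C@H:4]1[N:7](C)[CH2:5][CH:2]=[C:6]1C(C)C`. Its dipole `CC/[CH:4]=[N+:7](/C)[CH2-:5]` has a methylene end at C5, a methyl group on N7 and an ethyl group on C4. The alkyne `CC(C)[C:6]#[CH:2]` has an isopropyl group on C6 and a hydrogen on C2. In the acetyl member the dipole is `C/[N+:7]([CH2-:5])=[CH:4]/[C:10](C)=[O:1]`, with the carbonyl carbon C10 bonded to C4 and the alkyne unchanged. That group is the one change, and it sits on C4, an atom that gains a bond. Two bonds form, C4-C6 and C5-C2, and a ring of five atoms closes.

What should the group on C4 do to the barrier? From the structures the dipole would be the electron donor toward an alkyne with only an alkyl group. The forecaster reasoned that the ethyl group would push the filled orbital of the dipole up and leave the ylide reactive. The carbonyl of the acetyl group should pull negative charge off C4 and lower that orbital, which would worsen the match with a plain alkyne. The forecaster argued that this conjugation would be partly lost on the way to the transition state and that the acetyl ylide would start from a deeper well. The forecaster concluded that the ethyl member would have the lower barrier, and it guessed a size for the gap.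

Unless something else is named, an energy here is an electronic energy at ωB97M-V/def2-TZVP on geometries from B3LYP-D3(BJ)/def2-SVP in the gas phase and a barrier is counted from the separated molecules. The blind forecast that the ethyl member would have the lower barrier holds: the barrier in electronic energy above the separated molecules at ωB97M-V/def2-TZVP//B3LYP-D3(BJ)/def2-SVP in the gas phase for the acetyl member, 6.7 kcal/mol, is higher than that for the ethyl member, 2.5 kcal/mol. On the size of the gap, the blind forecast of 4.0 kcal/mol for the gap by which the ethyl member would lie below the other, both barriers taken in electronic energy above the separated molecules at ωB97M-V/def2-TZVP//B3LYP-D3(BJ)/def2-SVP in the gas phase, came out 0.2 kcal/mol too small, which counts as a hit.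

The barrier in electronic energy above the separated molecules at ωB97M-V/def2-TZVP//B3LYP-D3(BJ)/def2-SVP in the gas phase of the ethyl member lies 4.2 kcal/mol below that of the acetyl member.

What differs at the two transition states? The group sits on C4. The bond to ask about next is C4-C6. C4-C6 at the transition state of the acetyl member, 2.64 Å, is longer than that bond at the transition state of the ethyl member, 2.51 Å. At the methylene end the bond is C5-C2, and there C5-C2 at the transition state of the acetyl member, 2.23 Å, is shorter than that bond at the transition state of the ethyl member, 2.50 Å. Within the acetyl member, C5-C2 at the transition state of the acetyl member, 2.23 Å, is shorter than C4-C6, 2.64 Å. Within the ethyl member, C4-C6 at the transition state of the ethyl member, 2.51 Å, and C5-C2, 2.50 Å, are about the same.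

Now the bond orders. By bond order is meant the Wiberg bond order in the IAO basis, at B3LYP-D3(BJ)/def2-SVP. The mean share of their change in bond order that the two forming bonds have made at the transition state of the acetyl member, 24%, and that at the transition state of the ethyl member, 19%, are about the same. For the ethyl member, at the transition state of the ethyl member, C5-C2 and C4-C6 are about equally far along. Along the path, the transition state is early in both members. How evenly do the two new bonds change? The synchronicity at the transition state of the acetyl member, 0.74, is smaller than that at the transition state of the ethyl member, 0.97.

Where does the step end? The reaction energy in electronic energy between the separate, relaxed molecules of the two sides at ωB97M-V/def2-TZVP//B3LYP-D3(BJ)/def2-SVP in the gas phase for the acetyl member, -71.9 kcal/mol, is higher than that for the ethyl member, -86.0 kcal/mol.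

Does the C5-C2 distance at the transition state go along with the barrier?

In this pair the lower barrier in electronic energy above the separated molecules at ωB97M-V/def2-TZVP//B3LYP-D3(BJ)/def2-SVP in the gas phase goes with the longer C5-C2 distance at the transition state.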